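We stand at the reactant end of the path, and the left side of this scheme is the molecule we start from: `C[SiH:8](C)[CH2:6]/[CH:1]=[CH:5]/Cl>>C[SiH:8](C)[C@H:5](Cl)[CH:1]=[CH2:6]`. The step drawn here, read from left to right, is a 1,3-silyl shift of an allylsilane.

Let us read the left side atom by atom. Si8 carries two methyl groups and one hydrogen, and its fourth bond goes to C6. C6 is a methylene carbon with two hydrogens, joined by a single bond to C1. C1 carries one hydrogen and is joined by a double bond to C5, and C5 carries one hydrogen and the chlorine. So the silicon stands at one end of a chain of three carbons, and the chlorine stands at the other.

Now the right side. Si8 is bonded to C5, which holds the silicon, the chlorine, one hydrogen and C1. C1 is joined by a double bond to C6, and C6 is a terminal methylene group. The methyl groups, the hydrogen on Si8 and the chlorine keep their places on their atoms. Written out as bonds on our board: Si8-C5 forms, Si8-C6 breaks, C6-C1 rises to a double bond, and C1-C5 drops to a single bond.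

Two things are open for us here: where the transition state lies on the way from left to right, and how high it stands. To talk about heights and bonds we fix our terms. What follows is electronic energy at B3LYP-D3(BJ)/def2-SVP in the gas phase, with each barrier counted from the minimum at the reactant end of the path, wherever nothing else is named. Bond orders are Wiberg bond orders in the IAO basis.

We keep our eyes on Si8 and on its two carbon partners, C6 and C5. 3% into the stretch of the path in which the bonds change, the electronic energy at B3LYP-D3(BJ)/def2-SVP in the gas phase stands at 26.2 kcal/mol above the minimum at the reactant end of the path; Si8-C5 is 2.83 Å long (bond order 0.03), Si8-C6 is 1.95 Å long (0.77).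

Where does the transition state lie? The transition state lies at 53% of the stretch of the path in which the bonds change. How far have the two bonds at Si8 moved there? At the transition state the two forming and breaking bonds stand, on average, at 52% of their change in bond order; under 40% counts as early and over 60% as late, so it is central; the per cent of the stretch measures something else, the place on the way.

How high does it stand? The calculation gives a barrier that comes to 52.1 kcal/mol in electronic energy above the minimum at the reactant end of the path at B3LYP-D3(BJ)/def2-SVP in the gas phase. Beside it stands a barrier that comes to 50.2 kcal/mol in electronic energy above the minimum at the reactant end of the path at ωB97M-V/def2-TZVP//B3LYP-D3(BJ)/def2-SVP in the gas phase. The path runs in one stage.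

Back to Si8, with C5 and C6 once more in view. 99% into the stretch of the path in which the bonds change, the electronic energy at B3LYP-D3(BJ)/def2-SVP in the gas phase stands at 25.6 kcal/mol above the minimum at the reactant end of the path; Si8-C5 is 1.97 Å long (bond order 0.76), Si8-C6 is 2.89 Å long (0.03). From the point at 99% of that stretch the energy has 24.5 kcal/mol yet to fall to the minimum at the product end of the path. The step as a whole carries a 1.1 kcal/mol reaction energy in electronic energy between the minima at the two ends of the path at B3LYP-D3(BJ)/def2-SVP in the gas phase.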